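The question is what barrier and what reaction energy this step has at each of three levels of theory, all on one set of optimised structures.

In the azide `COC(=O)[N:5]=[N+:6]=[N-:3]`, N5 carries a methoxycarbonyl group, N6 stands between N5 and N3, and N3 is the terminal atom of the chain, with no substituent. In the alkyne `COC(=O)C[C:9]#[CH:7]`, C7 is the terminal carbon and carries a hydrogen, while C9 carries a methylene group joined to a methyl ester. The product as drawn is `COC(=O)C[c:9]1[n:3][n:6][n:5](C(=O)OC)[cH:7]1`. The step drawn here, read from left to right, is a 1,3-dipolar cycloaddition of an azide to an alkyne. Two bonds form, N5-C7 and N3-C9, and a five-membered ring of C9, N3, N6, N5 and C7 closes. The methoxycarbonyl group remains on N5, and the methylene group with its ester remains on C9.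

The saddle point and the minima on both sides were optimised at B3LYP-D3(BJ)/def2-SVP in the gas phase; each further level is a single point on those structures. How high does the saddle point lie above the separated molecules, and what energy separates the two sides of the equation? How far do these numbers differ from level to level?

Unless the sentence names something else, read every energy as electronic energy at B3LYP-D3(BJ)/def2-SVP in the gas phase and every barrier as measured from the separated molecules. For the optimised saddle point, the calculation gives a barrier of 13.9 kcal/mol above the separated molecules, in electronic energy at B3LYP-D3(BJ)/def2-SVP in the gas phase. The step has a -71.0 kcal/mol reaction energy between the separate, relaxed molecules of the two sides, in electronic energy at B3LYP-D3(BJ)/def2-SVP in the gas phase.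

Next comes a single point on the same structures. The same saddle point now carries a barrier of 17.8 kcal/mol above the separated molecules, in electronic energy at B3LYP/6-31G(d)//B3LYP-D3(BJ)/def2-SVP in the gas phase. For the two sides of the equation, the step has a -67.4 kcal/mol reaction energy between the separate, relaxed molecules of the two sides, in electronic energy at B3LYP/6-31G(d)//B3LYP-D3(BJ)/def2-SVP in the gas phase. Going from B3LYP-D3(BJ)/def2-SVP to B3LYP/6-31G(d)//B3LYP-D3(BJ)/def2-SVP, in electronic energy in the gas phase, raises the barrier, counted from the separated molecules, by 3.9 kcal/mol.

A further single point stands on those structures too. The saddle point here carries a barrier of 17.3 kcal/mol above the separated molecules, in electronic energy at PBE0-D3(BJ)/def2-TZVP//B3LYP-D3(BJ)/def2-SVP in the gas phase. The two sides of the equation are separated by a -73.2 kcal/mol reaction energy between the separate, relaxed molecules of the two sides, in electronic energy at PBE0-D3(BJ)/def2-TZVP//B3LYP-D3(BJ)/def2-SVP in the gas phase. Going from B3LYP-D3(BJ)/def2-SVP to PBE0-D3(BJ)/def2-TZVP//B3LYP-D3(BJ)/def2-SVP, in electronic energy in the gas phase, raises the barrier, counted from the separated molecules, by 3.4 kcal/mol. Outside that comparison, ωB97M-V/def2-TZVP, which benchmarks usually find more accurate, gives this step a barrier of 20.7 kcal/mol and a reaction energy of -69.8 kcal/mol on the same geometries.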